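Two new bonds have to be made in `N#CC[C:5]#[N+:6][S-:7].C[C:1](C)=[CH:4]C=O>>C[C:1]1(C)[C:5](CC#N)=[N:6][S:7][C@H:4]1C=O`: C5-C1 and S7-C4. Both of the other bonds that change stay in place as bonds, so nothing is broken outright. C5-N6 is drawn as a triple bond on the left and as a double bond on the right. C1-C4 is drawn as a double bond on the left, and C1-C4 drops to a single bond in the product. In the left-hand chain, N6 carries the positive formal charge and the terminal S7 carries the negative one. C5 bears the cyanomethyl group. In the other molecule, C1 bears two methyl groups, while C4 bears one hydrogen and the aldehyde group. The atoms C1, C5, N6, S7 and C4 make up a five-membered ring in the product, and the cyano and aldehyde groups appear there unchanged. The step drawn here, read from left to right, is a 1,3-dipolar cycloaddition of a nitrile sulfide to an alkene.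

The saddle point and the minima on both sides were optimised at B3LYP-D3(BJ)/def2-SVP in the gas phase, and at the saddle point the aldehyde carbonyl group is s-cis to the reacting C1-C4 double bond. Every other level here is a single point on those structures. Two questions are open. How high does the saddle point stand above the two starting molecules, and what barrier does each of the other levels give? Unless something else is named, an energy here is an electronic energy at B3LYP-D3(BJ)/def2-SVP in the gas phase, and a barrier is counted from the separated molecules. For this saddle point, the calculation yields a barrier of 2.6 kcal/mol in electronic energy above the separated molecules at B3LYP-D3(BJ)/def2-SVP in the gas phase. The first single point brings a barrier of 14.6 kcal/mol in electronic energy above the separated molecules at B3LYP/6-31G(d)//B3LYP-D3(BJ)/def2-SVP in the gas phase. A change of basis set leads to a barrier of 14.0 kcal/mol in electronic energy above the separated molecules at B3LYP/def2-SVP//B3LYP-D3(BJ)/def2-SVP in the gas phase. With a change of both functional and basis set, the series closes on a barrier of 9.6 kcal/mol in electronic energy above the separated molecules at ωB97X-D/def2-TZVP//B3LYP-D3(BJ)/def2-SVP in the gas phase.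

What do the same four levels give for the energy between the two sides of the step? The step has a reaction energy in electronic energy between the separate, relaxed molecules of the two sides at B3LYP-D3(BJ)/def2-SVP in the gas phase that comes to -44.2 kcal/mol. From the first single point comes a reaction energy in electronic energy between the separate, relaxed molecules of the two sides at B3LYP/6-31G(d)//B3LYP-D3(BJ)/def2-SVP in the gas phase that comes to -32.5 kcal/mol. Next in the series stands a reaction energy in electronic energy between the separate, relaxed molecules of the two sides at B3LYP/def2-SVP//B3LYP-D3(BJ)/def2-SVP in the gas phase that comes to -31.9 kcal/mol. The series ends with a reaction energy in electronic energy between the separate, relaxed molecules of the two sides at ωB97X-D/def2-TZVP//B3LYP-D3(BJ)/def2-SVP in the gas phase that comes to -49.1 kcal/mol.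

How far does each barrier lie from the value at the level of the optimisation? Set against B3LYP-D3(BJ)/def2-SVP, B3LYP/6-31G(d)//B3LYP-D3(BJ)/def2-SVP raises the barrier, counted from the separated molecules, by 12.0 kcal/mol, both in electronic energy in the gas phase. For the last level of the series, set against B3LYP-D3(BJ)/def2-SVP, ωB97X-D/def2-TZVP//B3LYP-D3(BJ)/def2-SVP raises the barrier, counted from the separated molecules, by 7.1 kcal/mol, both in electronic energy in the gas phase. What does the dispersion term contribute to the barrier at the level of the optimisation? At B3LYP-D3(BJ)/def2-SVP, in electronic energy, the D3(BJ) dispersion term lowers the barrier, counted from the separated molecules, by 11.4 kcal/mol.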